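`CO[C@H:3]([CH2:4][CH:8]=[CH2:9])[C:2](OC)=[CH2:6]`

We start at the whiteboard from the ring of six atoms, C2, C3, C4, C8, C9 and C6, in the step `CO[C@H:3]([CH2:4][CH:8]=[CH2:9])[C:2](OC)=[CH2:6]>>CO/[CH:3]=[C:2](/OC)[CH2:6][CH2:9][CH:8]=[CH2:4]`. Let us walk around that ring. C9-C6 forms and C4-C3 breaks. C8-C4 rises to a double bond, and so does C3-C2. C9-C8 drops to a single bond, and so does C2-C6. The step drawn here, read from left to right, is a Cope rearrangement. In the calculation, the six atoms at the saddle point lie in a boat. How high is that saddle point, and what exactly do we mean when we say "the barrier"?

Let us fix a convention first: unless the sentence names something else, read every energy as electronic energy at ωB97M-V/def2-TZVP on geometries from B3LYP-D3(BJ)/def2-SVP in the gas phase and every barrier as measured from the reactant at its lowest located minimum. On that reading, the calculation finds a 48.7 kcal/mol barrier above the reactant at its lowest located minimum, in electronic energy at ωB97M-V/def2-TZVP//B3LYP-D3(BJ)/def2-SVP in the gas phase.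

Now we move along the kinds of energy, one rung at a time. The first rung is a 47.3 kcal/mol barrier above the reactant at its lowest located minimum, in electronic energy with zero-point energy at ωB97M-V/def2-TZVP//B3LYP-D3(BJ)/def2-SVP in the gas phase. Enthalpy is the next rung, with a 46.9 kcal/mol barrier above the reactant at its lowest located minimum, in enthalpy at ωB97M-V/def2-TZVP//B3LYP-D3(BJ)/def2-SVP in the gas phase. Free energy comes next, as a 48.4 kcal/mol barrier above the reactant at its lowest located minimum, in free energy (harmonic, 1 atm) at ωB97M-V/def2-TZVP//B3LYP-D3(BJ)/def2-SVP in the gas phase. Our treatment of the low modes gives a 48.0 kcal/mol barrier above the reactant at its lowest located minimum, in free energy (low modes after Grimme, 1 atm) at ωB97M-V/def2-TZVP//B3LYP-D3(BJ)/def2-SVP in the gas phase.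

For a dissolved species, the standard state of a free energy is the fixed reference concentration at which that free energy is quoted. With this new reference we write a 48.0 kcal/mol barrier above the reactant at its lowest located minimum, in free energy (low modes after Grimme, 1 M) at ωB97M-V/def2-TZVP//B3LYP-D3(BJ)/def2-SVP in the gas phase.

What happens when we keep the structures and change the level of theory? Level after level on the same structures (the saddle point and the minima on both sides, from B3LYP-D3(BJ)/def2-SVP), the barrier in electronic energy above the reactant at its lowest located minimum in the gas phase reads 41.2 kcal/mol at B3LYP-D3(BJ)/def2-SVP, 41.5 kcal/mol at B3LYP-D3(BJ)/6-31G(d), 43.7 kcal/mol at PBE0-D3(BJ)/def2-SVP, 43.0 kcal/mol at PBE0-D3(BJ)/def2-TZVP and 48.7 kcal/mol at ωB97M-V/def2-TZVP. We now write one shift beside these entries. Set against B3LYP-D3(BJ)/def2-SVP, PBE0-D3(BJ)/def2-TZVP//B3LYP-D3(BJ)/def2-SVP raises the barrier, counted from the reactant at its lowest located minimum, by 1.8 kcal/mol; both barriers are in electronic energy in the gas phase.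

Solvent comes onto the board at the end. Going from the gas phase to the SMD (solvation model based on density) continuum model of acetonitrile at B3LYP-D3(BJ)/def2-SVP, in electronic energy, moves the barrier, counted from the reactant at its lowest located minimum, by 0.8 kcal/mol: the two values count as about the same. The other solvent comes next. Going from the gas phase to the SMD (solvation model based on density) continuum model of toluene at B3LYP-D3(BJ)/def2-SVP, in electronic energy, moves the barrier, counted from the reactant at its lowest located minimum, by 0.3 kcal/mol: the two values count as about the same.

Where does the step lead? The path carries a 3.3 kcal/mol reaction energy between the minima at the two ends of the path, in electronic energy at ωB97M-V/def2-TZVP//B3LYP-D3(BJ)/def2-SVP in the gas phase. We also note a 2.5 kcal/mol reaction energy between the minima at the two ends of the path, in electronic energy at B3LYP-D3(BJ)/def2-SVP in the gas phase.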